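`COc1cccc([S@@:7](=O)[O:6][CH2:5][CH:2]=[CH2:8])c1>>COc1cccc([S:7](=O)([CH2:8][CH:2]=[CH2:5])=[O:6])c1`

`O=[S@:7](C1CC1)[O:6][CH2:5][CH:2]=[CH2:8]>>O=[S:7](C1CC1)([CH2:8][CH:2]=[CH2:5])=[O:6]`

Each of the two reactions drawn here, read from left to right, is a [2,3] rearrangement of an allyl sulfinate to an allyl sulfone.

A single group separates the two structures: the substituent on S7, an aryl ring in the 3-methoxyphenyl member and a three-membered carbocycle in the cyclopropyl member. In the 3-methoxyphenyl member, a ring carbon is bonded directly to S7, and the methoxy group stands meta to that carbon. In the cyclopropyl member, S7 is likewise bonded directly to a ring carbon. Each reactant is an allyl ester of a sulfinic acid. Its S7 bears the varied group, one doubly bonded oxygen and O6, and O6 links S7 to the allyl chain. In that chain, C5 is the methylene carbon on O6, C2 is the inner alkene carbon and C8 is the terminal alkene carbon. In both reactions, C8-S7 forms and C5-O6 breaks. In the same step, C8-C2 drops to a single bond, while C2-C5 and O6-S7 each rise to a double bond. S7, O6, C5, C2 and C8 make up the ring of five reacting atoms at the transition state. The varied group therefore sits on S7, an atom at which a new bond forms. Each product is an allyl sulfone, with S7 bearing two oxygens, the varied group and the allyl chain through C8.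

For either member a barrier is the height above the reactant at its lowest located minimum; every barrier below is computed at B3LYP-D3(BJ)/def2-SVP in the gas phase; the geometries come from B3LYP-D3(BJ)/def2-SVP for both kinds of energy, the harmonic frequencies from the same level; which barrier is the lower is said only for gaps over 1.0 kcal/mol; the zero-point-corrected energy is the electronic energy plus the zero-point energy of the harmonic vibrations.

For the 3-methoxyphenyl member the barrier in electronic energy is 33.6 kcal/mol, for the cyclopropyl member it is 35.4 kcal/mol: the 3-methoxyphenyl member has the lower barrier, by 1.8 kcal/mol.

The 3-methoxyphenyl member's barrier stands at 32.8 kcal/mol and the cyclopropyl member's at 34.3 kcal/mol in the zero-point-corrected energy, a gap of 1.5 kcal/mol with the 3-methoxyphenyl member as the lower.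

The change from electronic energy to the zero-point-corrected energy moves the 3-methoxyphenyl member's barrier by -0.8 kcal/mol and the cyclopropyl member's by -1.1 kcal/mol: the gap (the cyclopropyl member's barrier less the 3-methoxyphenyl member's) goes from +1.8 kcal/mol to +1.5 kcal/mol and so moves by 0.3 kcal/mol.

Taking the counted pairs of the class together, 69 pairs of 54 reactions, the same change of the kind of energy moves a barrier by 1.1 kcal/mol in the median and a pair's gap by 0.2 kcal/mol, sizes without sign; eight of ten gaps move by 0.3 kcal/mol or less; where the gap is called in electronic energy, in 43 pairs, the order holds in the zero-point-corrected energy in 41, turns in none and is too close to call in 2; this pair is one of those counted.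

For a further pair of this class, carry the gap over from electronic energy to the zero-point-corrected energy unchanged and allow 0.3 kcal/mol, which covers eight cases of ten; a barrier by itself moves by 1.1 kcal/mol in the median, at least twice as far as a gap (0.2 kcal/mol); the 0.3 kcal/mol comes from the spread of the gaps' moves and says nothing of the error of the harmonic treatment.

This pair's gap moves by 0.3 kcal/mol, within the allowance of 0.3 kcal/mol; the pair's order holds: the 3-methoxyphenyl member has the lower barrier in electronic energy and in the zero-point-corrected energy.

How often such an estimate holds was counted on some computed cases of the class; for further cases it may hold less often.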